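Let us put the reactant on the board, `CS[C:8](=[S:2])[O:1][C@@H:9]1CC[CH2:3]1`, and simply read it. C9 is a carbon of a four-membered carbon ring and it carries O1. O1 is joined to C8, and C8 bears two sulfur atoms: the doubly bonded S2 and a second sulfur that carries a methyl group. Next to C9 in the ring sits C3, and on C3 sits H3. The products are `CS[C:8]([SH:2])=[O:1]` and `C1C[CH:3]=[CH:9]1`. So we know what must happen: H3-S2 forms, H3-C3 breaks, C9-O1 breaks. C3-C9 rises to a double bond, O1-C8 rises to a double bond, and C8-S2 drops to a single bond. If we trace the atoms H3, C3, C9, O1, C8 and S2, we go round a ring of six atoms.

What would one say from the drawing alone? The forecaster pictured a single saddle with all the changes in one cyclic array, and so it expected a path in one stage. The forecaster reasoned that the doubly bonded sulfur should take up hydrogen readily, so that the sulfur-hydrogen bond would develop while the carbon-oxygen bond was still largely there. It therefore expected H3-C3 to change before C9-O1. The forecaster thought that the costly ring alkene would push the barrier up somewhat, and it thought that the hydrogen lying on the same side as the oxygen would give some of that back. It weighed the same product energy for the position of the saddle and guessed central.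

Now we walk the path. Two conventions before we read anything: by bond order is meant the Wiberg bond order in the IAO basis, and unless something else is named, an energy here is an electronic energy at B3LYP-D3(BJ)/def2-SVP in the gas phase, and a barrier is counted from the minimum at the reactant end of the path.

We stop near the middle of the stretch and look at the three bonds that are made or broken: at 51% of the stretch of the path in which the bonds change the electronic energy at B3LYP-D3(BJ)/def2-SVP in the gas phase is 34.7 kcal/mol above the minimum at the reactant end of the path, with H3-S2 at 1.89 Å (bond order 0.23), H3-C3 at 1.18 Å (0.67), C9-O1 at 2.07 Å (0.35).

Where is the top? We find that the transition state lies at 59% of the stretch of the path in which the bonds change. The climb comes out as a barrier of 35.3 kcal/mol in electronic energy above the minimum at the reactant end of the path at B3LYP-D3(BJ)/def2-SVP in the gas phase. A single-point energy on the same geometries yields a barrier of 40.1 kcal/mol in electronic energy above the minimum at the reactant end of the path at ωB97M-V/def2-TZVP//B3LYP-D3(BJ)/def2-SVP in the gas phase. On the height, the blind forecast of 36.0 kcal/mol for the barrier in electronic energy above the minimum at the reactant end of the path at B3LYP-D3(BJ)/def2-SVP in the gas phase was 0.7 kcal/mol too high, which counts as a hit.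

How do the three bonds compare at the saddle itself? There C9-O1 is further along than H3-C3 at the transition state, and H3-C3 and H3-S2 are about equally far along at the transition state.

Beyond the top, the thing to watch is where H3 now stands between C3 and S2, and what remains between C9 and O1: at 75% of the stretch of the path in which the bonds change the electronic energy at B3LYP-D3(BJ)/def2-SVP in the gas phase is 29.6 kcal/mol above the minimum at the reactant end of the path, with H3-S2 at 1.43 Å (bond order 0.75), H3-C3 at 1.62 Å (0.19), C9-O1 at 2.23 Å (0.09).

That leaves the sequence over the whole path. For the oxygen side, C9-O1 reaches half of its change at 43% of the stretch of the path in which the bonds change. For the hydrogen, H3-C3 reaches half of its change at 64% of that stretch. Turning to the sequence: the blind forecast that H3-C3 would change before C9-O1 along the path does not hold: along the path C9-O1 changes before H3-C3.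

The forecast that the path would run in one stage holds: the path has a single stage. As for the place of the saddle among the bond changes, the forecast that the transition state would be central holds: judged by how far the bond changes have come, the transition state is central.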